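`Clc1ccc([CH:8]=[N+:9]=[N-:4])cc1.C[C:2]#[C:7]c1ccoc1`

Five atoms make up the ring in which the bonds change: C8, N9 and N4 of the diazo compound, and C7 and C2 of the alkyne. The reaction as drawn is `Clc1ccc([CH:8]=[N+:9]=[N-:4])cc1.C[C:2]#[C:7]c1ccoc1>>C[C:2]1=[C:7](c2ccoc2)[C@H:8](c2ccc(Cl)cc2)[N:9]=[N:4]1`. The step drawn here, read from left to right, is a 1,3-dipolar cycloaddition of a diazo compound to an alkyne.

In the diazo compound, C8 carries one hydrogen and a chlorophenyl ring, with the chlorine para to C8. C8 is joined to N9, and N9 is joined to the terminal atom N4. As drawn, N9 bears a positive formal charge and N4 a negative one. In the alkyne, C2 carries a methyl group and C7 carries a furan ring. The furan ring, the chlorophenyl ring and the methyl group hold no bond that changes in the drawing.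

Two bonds form. C8-C7 joins the diazo carbon to the alkyne carbon that bears the furan ring, and N4-C2 joins the terminal nitrogen to the alkyne carbon that bears the methyl group. C8-N9 drops to a single bond. C7-C2 is drawn triple in the alkyne and double in the product. In the product ring, N9 and N4 are joined by a double bond, the formal charges are gone, and C8 is a stereocentre carrying hydrogen, the chlorophenyl ring, C7 and N9.

The conventions of the calculation come in here: the level is B3LYP-D3(BJ)/def2-SVP in the gas phase, the energies are given in electronic energy and a barrier is counted from the complex of the two partners, unless something else is named. For the bonds, charges are IAO charges and bond orders are Wiberg bond orders in the IAO basis.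

The atoms to watch along the path are the two pairs that the new bonds join, C8 with C7 and N4 with C2. 26% of the way along the stretch of the path in which the bonds change, the electronic energy at B3LYP-D3(BJ)/def2-SVP in the gas phase lies 22.5 kcal/mol above the complex of the two partners; C8-C7 measures 2.36 Å (bond order 0.20), N4-C2 measures 2.27 Å (0.22).

Where does the transition state lie? The transition state lies at 32% of the stretch of the path in which the bonds change. How high does it stand? In the calculation the climb to it is a barrier of 23.1 kcal/mol in electronic energy above the complex of the two partners at B3LYP-D3(BJ)/def2-SVP in the gas phase, and beside that figure stands a barrier of 24.3 kcal/mol in electronic energy above the complex of the two partners at ωB97M-V/def2-TZVP//B3LYP-D3(BJ)/def2-SVP in the gas phase. Is this transition state early or late? Early or late is judged here by the bond orders: on average the two forming bonds have come 27% of their way at the transition state (early under 40%, late over 60%), which makes it early; the place on the way, in per cent of the stretch, is a second measure. The path runs in one stage.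

The bonds to read again are C8-C7 and N4-C2. 99% of the way along the stretch of the path in which the bonds change, the electronic energy at B3LYP-D3(BJ)/def2-SVP in the gas phase lies 27.4 kcal/mol below the complex of the two partners; C8-C7 measures 1.56 Å (bond order 0.95), N4-C2 measures 1.48 Å (1.04). The point at 99% of that stretch is not the path's end: its energy stands 13.4 kcal/mol above the minimum at the product end of the path. The calculation finds a reaction energy that comes to -40.8 kcal/mol in electronic energy between the minima at the two ends of the path at B3LYP-D3(BJ)/def2-SVP in the gas phase.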